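`O=C1O[C@@H](C[C:2](c2cccs2)=[O:1])c2ccccc21.[RuH2:5]<-1<-2(<-[C-]#[O+])<-[NH:4](CC[P]2(C(C)C)C(C)C)CC[P]1(C(C)C)C(C)C`

I begin with the organic partner, a ketone. C2 carries O1, a thiophene ring and a side chain ending in a lactone fused to a benzene ring. No drawn bond ties it to the metal partner, a ruthenium dihydride pincer complex: `O=C1O[C@@H](C[C:2](c2cccs2)=[O:1])c2ccccc21.[RuH2:5]<-1<-2(<-[C-]#[O+])<-[NH:4](CC[P]2(C(C)C)C(C)C)CC[P]1(C(C)C)C(C)C>>O=C1O[C@@H](C[C@H:2](c2cccs2)[O-:1])c2ccccc21.[RuH+:5]<-1<-2(<-[NH:4](CC[P]2(C(C)C)C(C)C)CC[P]1(C(C)C)C(C)C)<-[C-]#[O+]`. In the drawing an arrow marks a bond for which the ligand gives both electrons. At the start Ru5 holds carbon monoxide and an amine pincer with two diisopropylphosphino arms. Ru5 also carries H5 and another hydride, and N4 carries H4. What happens here is a hydride transfer from ruthenium to a carbonyl carbon, which gives an ion pair. In the drawing C2-H5 forms, and Ru5-H5 breaks. The origin of energies and geometries is OrbMol v2, which is a neural network potential. The two drawn molecules form one complex at the start.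

The forecaster had the drawing, the kind of step, the method and a note on the starting form, and no number. The forecaster reasoned that the two hydrides pushed hard on each other, and that the donating amine and the electron-rich phosphine arms added to that push, leaving H5 loosely held and very hydridic. It judged that the carbon monoxide withdrew too weakly to offset this, and it expected the metal to release H5 readily. At the ketone, it reasoned that the thiophene ring made C2 somewhat less electrophilic and that the side chain slightly hindered approach. It expected H4 on N4 to hydrogen-bond to O1, polarising the carbonyl and stabilising the developing alkoxide. It judged that this contact would keep the ion pair tight despite the usual cost of separating charge in the gas phase, and that the lactone helped a little. It therefore expected a low barrier from a hydrogen-bonded starting complex and an early saddle point, with Ru5-H5 only modestly stretched and C2-H5 still long.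

Now I turn to the calculation. The travelling hydrogen comes first. At the transition state C2-H5 measures 1.66 Å. The forecast of 1.60 Å for C2-H5 in the transition structure came out 0.06 Å too short. At the saddle point Ru5-H5 stands at 1.78 Å. The guess for Ru5-H5 in the transition state, 1.84 Å, was 0.06 Å too long. At the transition state the angle Ru5-H5-C2 comes to 143°. Next I check the contact to the oxygen. O1···H4 is 2.03 Å at the transition state, and the angle N4-H4-O1 measures 146° at the transition state. At the transition state N4-H4 reads 1.02 Å. O1-C2 comes to 1.25 Å at the saddle. Then I look at the pincer. Ru5-N4 reads 2.18 Å at the transition state.

Now the end of the step. In the drawing, C2 carries the former H5, O1 has a negative charge and Ru5 has a positive charge. The step ends at an ion pair, in which O1 is held by H4 on N4. At the end H5 still bridges to Ru5, though the drawing shows no bond. No bond lengths are given for the start and the end, as too few were checked.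

I come to the energies. OrbMol v2 was fitted to ωB97M-V/def2-TZVPD, and a small network taught at this level on like steps corrected the electronic energies. Electronic energies hold no zero-point energy, while a hydrogen moves in this step. Values are gas-phase electronic energy, measured from the first minimum. The step crosses a 6.8 kcal/mol barrier. Just one starting conformer and arrangement of the partners was followed. For the barrier the guess was 8.0 kcal/mol, 1.2 kcal/mol too high. The end minus the start comes to 0.1 kcal/mol, and the two count as level.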